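I start at the reactant end of the path, with the ring still closed. The reaction as drawn is `CC(C)c1cccc(-[c:1]2[n:9][s:5][c:4](=O)[o:8]2)c1>>CC(C)c1cccc([C:1]#[N+:9][S-:5])c1.O=[C:4]=[O:8]`. The step drawn here, read from left to right, is a loss of carbon dioxide from a 1,3,4-oxathiazol-2-one to a nitrile sulfide.

I read the left side atom by atom. The heterocycle has five ring atoms. Going round it I meet C1, N9, S5, C4 and O8, and O8 closes back onto C1. C1 carries the aryl ring, and that ring holds an isopropyl group in the meta position. C4 carries a carbonyl oxygen outside the ring. S5 stands between N9 and C4. O8 stands between C4 and C1.

Now the right side. The aryl ring and its isopropyl group come through unchanged. C1 and N9 are joined by a triple bond. N9 bears a positive formal charge and S5 a negative one. N9 and S5 are still bonded to each other. C4 and O8 stand in carbon dioxide, with the carbonyl oxygen as its second oxygen. I draw a line between the two fragments. It cuts the ring at two places. Two bonds break: C1-O8 and S5-C4. I will follow these two bonds along the path and keep my eye on the energy.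

Unless something else is named, an energy here is an electronic energy at B3LYP-D3(BJ)/def2-SVP in the gas phase, and a barrier is counted from the minimum at the reactant end of the path. By bond order is meant the Wiberg bond order in the IAO basis, by charge the IAO charge.

I look at C1-O8 and S5-C4: at 2% of the stretch of the path in which the bonds change the electronic energy at B3LYP-D3(BJ)/def2-SVP in the gas phase is 6.0 kcal/mol above the minimum at the reactant end of the path, with C1-O8 at 1.46 Å (bond order 0.95), S5-C4 at 1.84 Å (0.98).

Where does the transition state lie? The transition state comes at 48% of the stretch of the path in which the bonds change. Judged by how far the bond changes have come, the transition state is late.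

What does the climb cost? The calculation puts the climb at a barrier of 33.4 kcal/mol in electronic energy above the minimum at the reactant end of the path at B3LYP-D3(BJ)/def2-SVP in the gas phase. Beside it the calculation also has a barrier of 40.8 kcal/mol in electronic energy above the minimum at the reactant end of the path at ωB97M-V/def2-TZVP//B3LYP-D3(BJ)/def2-SVP in the gas phase.

Now the two breaking bonds, C1-O8 and S5-C4. Do they change together, or one after the other? Along the path C1-O8 changes before S5-C4. Along the path the bonds change in one stage.

Where does each reach the middle of its change? C1-O8 reaches half of its change at 32% of the stretch of the path in which the bonds change, and S5-C4 reaches half of its change at 48% of that stretch.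

Which of the two has come further at the transition state? C1-O8 is further along than S5-C4 at the transition state.

Now I read C1-O8 and S5-C4 once more: at 73% of the stretch of the path in which the bonds change the electronic energy at B3LYP-D3(BJ)/def2-SVP in the gas phase is 27.5 kcal/mol above the minimum at the reactant end of the path, with C1-O8 at 2.31 Å (bond order 0.07), S5-C4 at 2.44 Å (0.27).

The point at 73% of that stretch is not the path's end: its energy stands 19.3 kcal/mol above the minimum at the product end of the path. The calculation gives a reaction energy of 8.2 kcal/mol in electronic energy between the minima at the two ends of the path at B3LYP-D3(BJ)/def2-SVP in the gas phase.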